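Every carbon of glycerol, `O[CH2:8][CH:7](O)[CH2:9][OH:5]`, bears one hydroxyl group: C8 and C9 are methylene ends with two hydrogens each, and the central carbon C7, with one hydrogen, joins them. The step as drawn is `O[CH2:8][CH:7](O)[CH2:9][OH:5]>>[O:5]=[CH2:9].[H][H].O/[CH:8]=[CH:7]\O`: one molecule gives three, formaldehyde `[CH2:9]=[O:5]`, dihydrogen `[H][H]` and the enediol `O/[CH:8]=[CH:7]\O`. What changes in this step is this: a hydrogen-hydrogen bond forms, a carbon-carbon bond breaks, a carbon-hydrogen bond breaks, a hydrogen-oxygen bond breaks, a carbon-carbon single bond becomes a double bond and a carbon-oxygen single bond becomes a double bond; the class of this step holds steps that start from one molecule, taken from two public data sets and computed anew, that share one pattern of such changes with it. Of a structure only the changing bonds, and which of them have an atom in common, decide on membership; 8 non-hydrogen atoms is the largest member's size. At one end of the chain, the hydroxyl group on C9 supplies O5 and its hydrogen H5. At the other end, C8 supplies H8, one of its two hydrogens. The O5-H5 bond and the C8-H8 bond break, and H5 and H8 are joined in the new H8-H5 bond of dihydrogen. C7-C9 breaks, which separates C9 and O5 from the rest of the chain. C9-O5 rises to a double bond, the carbonyl group of formaldehyde. C8-C7 rises to a double bond, and C8 and C7 now each bear one hydrogen and one hydroxyl group, the two hydroxyl groups drawn cis across it. At the saddle point, C8, C7, C9, O5, H5 and H8 form a ring of six atoms. The geometries come from B3LYP-D3(BJ)/def2-SVP; the barriers, electronic energies in the gas phase, count from the minimum at the reactant end of the path. 80.2 kcal/mol at B3LYP-D3(BJ)/def2-SVP, 92.0 kcal/mol at ωB97M-V/def2-TZVP: this step's barrier moves by +11.8 kcal/mol between the two. Among the 42 steps of its class computed alike the median move is +9.6 kcal/mol; between +7.9 kcal/mol and +10.5 kcal/mol lie eight of ten: this step lies over the upper end of that span. For a next step computed alike expect the barrier at ωB97M-V/def2-TZVP within 1.7 kcal/mol of its barrier at B3LYP-D3(BJ)/def2-SVP plus the class's median: it held in eight of ten or more of these steps. Taken as it is, this step's barrier at B3LYP-D3(BJ)/def2-SVP misses the one at ωB97M-V/def2-TZVP by 11.8 kcal/mol; adding the median gives 89.8 kcal/mol and leaves 2.2 kcal/mol: outside the allowance. The 42 steps counted include this step.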